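`OC[C:1](OC[CH3:2])=[O:5]`

Let me start with the drawing. C1 is a carbonyl carbon. It bears O5, a hydroxymethyl group and the ester oxygen. That ester oxygen carries a methylene carbon, and C2 is the methyl carbon on that methylene. H2 is one of the hydrogens on C2. Here is the step: `OC[C:1](OC[CH3:2])=[O:5]>>OC[C@@:1]1([OH:5])OC[CH2:2]1`. I read off the changes. C2-C1 forms. O5-H2 forms. C2-H2 breaks. C1-O5 drops to a single bond. The new ring has four atoms: C1, the ester oxygen, the methylene carbon and C2. C1 ends up with a hydroxyl group, the ring oxygen and the hydroxymethyl group.

What would the structures alone suggest? The forecaster reasoned that the hydrogen came from an unactivated methyl carbon. It argued that this carbon-hydrogen bond was strong. It thought C2 would gain no stabilization as that bond lengthened. The forecaster concluded that the hydrogen transfer would demand a lot of energy. It expected the ring closure to cost C1 its carbonyl conjugation. The product should lie uphill, so the transition state should resemble it and come late. The forecaster reasoned that H2 would have to leave C2 before O5 could fully bind it. C2-H2 should therefore stretch first, ahead of any change in O5-H2. The forecaster pictured two stages, a hydrogen transfer and then a ring closure.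

Now I turn to the calculation. Barriers are counted from the minimum at the reactant end of the path; unless something else is named they are given in electronic energy, in the gas phase, at B3LYP-D3(BJ)/def2-SVP. By bond order is meant the Wiberg bond order in the IAO basis.

Where does the transition state lie? The transition state comes at 43% of the stretch of the path in which the bonds change. On position: the blind forecast that the transition state would be late holds: the three forming and breaking bonds have made 68% of their change in bond order at the transition state, on average: by that measure (under 40% early, over 60% late) it is late; where it lies on the way, in per cent of the stretch, is another measure.

How high is that point? The calculation assigns a 96.4 kcal/mol barrier in electronic energy above the minimum at the reactant end of the path at ωB97M-V/def2-TZVP//B3LYP-D3(BJ)/def2-SVP in the gas phase. Right beside it stands a 96.2 kcal/mol barrier in electronic energy above the minimum at the reactant end of the path at B3LYP-D3(BJ)/def2-SVP in the gas phase. The blind forecast of 78.0 kcal/mol for the barrier in electronic energy above the minimum at the reactant end of the path at B3LYP-D3(BJ)/def2-SVP in the gas phase lies 18.2 kcal/mol under the calculated value.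

Do the bonds change together or one after the other? Along the path C2-H2 changes before C2-C1. Now I check H2. C2-H2 is half changed at 24% of the stretch of the path in which the bonds change. O5-H2 is half changed at 26% of that stretch. The blind forecast that C2-H2 would change before O5-H2 along the path does not hold: along the path C2-H2 and O5-H2 change together. For the shape of the whole path, the forecast that the path would run in two stages does not hold: the path has a single stage.

I watch C2-C1 on the computed path: at 49% of the stretch of the path in which the bonds change the electronic energy at B3LYP-D3(BJ)/def2-SVP in the gas phase is 95.6 kcal/mol above the minimum at the reactant end of the path, with C2-C1 at 2.39 Å (bond order 0.42), O5-H2 at 0.98 Å (0.74), C2-H2 at 2.05 Å (0.06). Then C2-H2 gets my attention: at 100% of that stretch the energy is 73.7 kcal/mol, with C2-C1 at 2.01 Å (bond order 0.83), O5-H2 at 0.97 Å (0.85), C2-H2 at 2.33 Å (0.00). The point at 100% of that stretch is not the path's end: its energy stands 44.0 kcal/mol above the minimum at the product end of the path. The calculation gives a 29.7 kcal/mol reaction energy in electronic energy between the minima at the two ends of the path at B3LYP-D3(BJ)/def2-SVP in the gas phase.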